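Student: In `O[N:8]=[CH2:9].C[CH2:2][CH2:5]N>>O[NH:8][CH3:9].C/[CH:2]=[CH:5]/N`, what has to happen, and how far does the barrier depend on the kind of calculation behind it?

Tutor: Let us start with the bonds: C9-H5 and N8-H2 have to be made, and H5-C5 and H2-C2 have to be broken. This step is classed by the bonds that change in it: a carbon-hydrogen bond forms, a hydrogen-nitrogen bond forms, two carbon-hydrogen bonds break, a carbon-carbon single bond becomes a double bond and a carbon-nitrogen double bond becomes a single bond; the other members are steps that start from two molecules, taken from a public data set and computed anew, that share this pattern. In the steps of one class the same bonds change and the same ones share an atom; the members have at most 9 non-hydrogen atoms.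

Now look at the two molecules. One partner is the oxime of formaldehyde, `[CH2:9]=[N:8]O`. Its C9 is a methylene end, double-bonded to N8, and N8 bears a hydroxyl group and no hydrogen. The other partner is propylamine, `C[CH2:2][CH2:5]N`, a saturated chain of three carbons. C5 is the carbon that bears the amino group, and it holds H5 and one other hydrogen. C2 is the middle carbon of the chain, and it bears the methyl group, H2 and one other hydrogen. The two hydrogens that leave stand on neighbouring carbons of the amine, and the two atoms that receive them are the two ends of the double bond of the oxime. At the saddle point the reacting atoms form a ring of six atoms: C9, H5, C5, C2, H2 and N8. What is new in the hydroxylamine `[CH3:9][NH:8]O` is a methyl carbon, C9, on a single bond to N8, which now bears the former H2 beside its hydroxyl group. What is new in the enamine `C/[CH:2]=[CH:5]/N` is the C5-C2 double bond, with the amino group and one hydrogen on C5, and the methyl group and one hydrogen on C2.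

Geometries from B3LYP-D3(BJ)/def2-SVP; on them electronic energies in the gas phase, barriers from the separated molecules. +0.8 kcal/mol: by so much this step's barrier moves from M06-2X/def2-TZVP, 48.8 kcal/mol, to ωB97M-V/def2-TZVP, 49.6 kcal/mol. Among the 54 steps of its class computed alike the median move is +1.1 kcal/mol; between +0.3 kcal/mol and +1.8 kcal/mol lie eight of ten: this step lies inside that span. For a next step computed alike expect the barrier at ωB97M-V/def2-TZVP within 0.8 kcal/mol of its barrier at M06-2X/def2-TZVP plus the class's median: the sum lay that near in eight of ten or more of the steps counted. This step's own barriers, 48.8 kcal/mol at M06-2X/def2-TZVP and 49.6 kcal/mol at ωB97M-V/def2-TZVP, differ by 0.8 kcal/mol; adding the median gives 49.9 kcal/mol and leaves 0.3 kcal/mol: within the allowance. This step is itself among the 54 steps counted.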